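What barrier does the step `CO[C:1](=O)[CH-:8][N+:4](C)(C)[CH2:6]/[CH:2]=[CH:5]/CC#N>>CO[C:1](=O)[C@@H:8]([N:4](C)C)[C@@H:5](CC#N)[CH:2]=[CH2:6]` have, and what does its transition state look like?

The forecaster thought of C8 as a carbanionic center held next to the cationic nitrogen N4, ready to attack the far alkene carbon C5. Read from the drawing, C8 bears the ester group and is bonded to N4, which also carries two methyl groups and the allylic carbon C6. C6 is joined to C2, C2 is double-bonded to C5, and C5 bears the cyanomethyl group. On the product side C5-C8 forms and C6-N4 breaks, C2-C6 rises to a double bond and C5-C2 drops to a single bond. The formal charges on C8 and N4 are gone, the nitrogen is a neutral amine, and C5 and C8 are stereocenters.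

The forecaster reasoned that the ester on C8 would spread out the negative charge and make the ylide a weaker nucleophile. That should raise the barrier compared with an unstabilized ylide. The forecaster expected a further push upward because the new bond would form at the substituted alkene terminus C5. The forecaster judged that these two effects would work against the intrinsic ease of shifts of this kind and based its estimate of the barrier on that balance. At the saddle point the carbon-nitrogen bond should be stretched past its normal length but still unbroken. The forming carbon-carbon bond should still be long at that point. The forecaster concluded that both bonds would stand roughly midway in their change and that the transition state would be central.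

The step drawn here, read from left to right, is a [2,3]-sigmatropic rearrangement of an allylic sulfonium or ammonium ylide.

Now to the calculation. For all the energies below, the level is PBE0-D3(BJ)/def2-TZVP//B3LYP-D3(BJ)/def2-SVP in the gas phase, the energies are given in free energy (low modes after Grimme, 1 atm) and a barrier is counted from the minimum at the reactant end of the path, unless something else is named. The step as a whole comes to a -35.3 kcal/mol reaction energy at PBE0-D3(BJ)/def2-TZVP//B3LYP-D3(BJ)/def2-SVP in the gas phase, in free energy (low modes after Grimme, 1 atm), between the minima at the two ends of the path. The saddle point on the way there has a single imaginary frequency of 292i cm-1. How high is it? The calculation gives a 6.0 kcal/mol barrier at PBE0-D3(BJ)/def2-TZVP//B3LYP-D3(BJ)/def2-SVP in the gas phase, in free energy (low modes after Grimme, 1 atm), above the minimum at the reactant end of the path. The blind forecast of 20.0 kcal/mol for the barrier in free energy (low modes after Grimme, 1 atm) above the minimum at the reactant end of the path at PBE0-D3(BJ)/def2-TZVP//B3LYP-D3(BJ)/def2-SVP in the gas phase was 14.0 kcal/mol too high.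

The geometry comes next, beginning with the bond that breaks. The optimised structures have a C6-N4 distance of 1.57 Å at the reactant end of the path and a C6-N4 distance of 1.90 Å at the transition state. The forecast of 2.05 Å for C6-N4 was 0.15 Å too long, which counts as a hit.

The bond that forms is described from its final value backward: the path ends with a C5-C8 distance of 1.54 Å at the product end of the path, and the saddle point has a C5-C8 distance of 2.78 Å at the transition state. The forecast of 2.25 Å for C5-C8 was 0.53 Å too short.

How far has each bond come at this point? For this question, charges are IAO charges and bond orders are Wiberg bond orders in the IAO basis, at B3LYP-D3(BJ)/def2-SVP. The two bonds named in the drawing show a bond order of 0.13 for C5-C8 at the transition state and a bond order of 0.54 for C6-N4. Along the chain from C6 to C5 the values are a bond order of 1.24 for C2-C6 and a bond order of 1.69 for C5-C2. At the ester carbon the computed structure has a bond order of 1.24 for C1-C8.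

What do the charges on the two ylide centers do? C8 carries -0.40 e on C8 at the reactant end of the path and -0.30 e on C8 at the transition state. N4 carries 0.09 e on N4 at the reactant end of the path and 0.03 e on N4 at the transition state.

The motion across the saddle point divides as follows: C6-N4 makes up 96% of the stretching of the two forming and breaking bonds in the imaginary mode, while C5-C8 makes up 4% of the stretching of the two forming and breaking bonds in the imaginary mode. In terms of bond order, C5-C8 has made 11% of its change in bond order at the transition state, and C6-N4 has made 38% of its change in bond order. At the transition state, C5-C8 is less advanced than C6-N4. On average the two forming and breaking bonds stand at 25% of their change in bond order at the transition state. As for the look of the saddle point, the blind forecast that the transition state would be central does not hold: the saddle point is early.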